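Which bonds change in this step, and what is its barrier?

Read the groups at the reacting atoms off the drawing: `Cl[c:1]1o[cH:2][cH:8][cH:6]1.COC(=O)[C:9](Cl)=[CH2:3]>>COC(=O)[C@:9]1(Cl)[C@:1]2(Cl)O[C@@H:2]([CH:8]=[CH:6]2)[CH2:3]1`. As drawn, from left to right, this step is a Diels-Alder reaction.

The diene is `Cl[c:1]1[cH:6][cH:8][cH:2]o1`, a furan ring with one chlorine. C1 carries that chlorine and is bonded to the ring oxygen; C2, on the other side of the oxygen, carries a hydrogen. Between them lie C6 and C8, each with its hydrogen, C6 bonded to C1 and C8 bonded to C2. The dienophile is `[CH2:3]=[C:9](Cl)C(=O)OC`, a methyl ester. Its C9 carries a chlorine and the ester group, and its C3 is a methylene end, joined to C9 by the double bond.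

C1-C9 forms and joins the two carbons that carry chlorine. C2-C3 forms and joins the other two reacting carbons. C1-C6 drops to a single bond, C8-C2 drops to a single bond, and C9-C3 drops to a single bond. C6-C8 rises to a double bond. The new carbon ring in the product is bridged by the oxygen between C1 and C2. C1 now bears chlorine, oxygen and two carbons; C9 bears chlorine, the ester group and two carbons; C2 bears hydrogen, oxygen and two carbons; C3 bears two hydrogens and two carbons.

The two barriers are taken from the separated molecules; one level serves throughout, B3LYP-D3(BJ)/def2-SVP, for geometries and harmonic frequencies too; free energies are for ideal gases at 1 atm each, 298.15 K; in this class two molecules meet at the saddle point. To the electronic barrier are added the changes in zero-point energy and thermal enthalpy and the entropy term, which is minus the temperature times the change in entropy. A correction of +14.9 kcal/mol leads from this step's barrier of 12.3 kcal/mol in electronic energy to 27.2 kcal/mol in free energy. By itself the entropy term is +14.2 kcal/mol: two molecules that moved freely are one unit at the saddle point, and that motion is now vibration. 3,917 of this class's steps give a median correction of +15.0 kcal/mol; their middle four fifths span +14.2 kcal/mol to +15.8 kcal/mol; the step told here lies inside that range. On a further step of the class add 15.0 kcal/mol to the electronic barrier and keep a margin of 0.8 kcal/mol: that held in at least four of five counted steps. This step's own sum, 27.3 kcal/mol, misses the computed 27.2 kcal/mol by 0.1 kcal/mol: inside the margin.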